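A: The bonds first, in this step: `O=C(NCC[C:6](c1cnc2ncccn12)=[O:1])c1ccc[nH]1.[IrH+:7]<-1<-2<-3<-4<-5(<-[cH]6[cH]4[cH]1[cH]2[cH-]63)[N:3](S(=O)(=O)c1ccc(C)cc1)CC[NH2:5]5>>O=C(NCC[C@H:6](c1cnc2ncccn12)[OH:1])c1ccc[nH]1.[Ir+:7]<-1<-2<-3<-45([NH:5]CC[N:3]5S(=O)(=O)c5ccc(C)cc5)<-[cH]5[cH]1[cH-]2[cH]3[cH]54`. By the drawing, C6-H7 and O1-H5 form, and Ir7-H7 and N5-H5 break.

B: The drawing shows a transfer of two hydrogens, one from iridium and one from nitrogen, to a carbonyl group.

A: What sits on the metal, and what does the substrate carry?

B: At the start Ir7 carries cyclopentadienyl and a tosylated ethylenediamine. Nitrogens N3 and N5 both hold Ir7, with the sulfonyl group on N3, and H7 sits on the metal too. On the other partner, C6 carries a fused aromatic ring system on one side and a chain ending in a pyrrole amide on the other. The end of the drawing holds a secondary alcohol at C6.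

A: The neural network potential OrbMol v2 yielded both energies and geometries. What is the overall charge?

B: The whole is neutral, as the charges drawn on the metal and on its ring cancel.

A: Do the partners stay together?

B: The two molecules lie together as one complex at the start and at the end.

A: How do they meet?

B: In the arrangement computed, the aromatic ring on C6 points away from the ring ligand of Ir7.

A: Follow the hydride for me.

B: Ir7-H7 moves from 1.59 Å before the step to 1.99 Å at the saddle point. C6-H7 goes from 1.21 Å at the transition state to 1.10 Å after the step.

A: And the proton?

B: N5-H5 goes from 1.02 Å before the step to 1.13 Å in the transition state. After the step O1-H5 reads 0.99 Å. No length is given for O1-H5 in the transition structure, where the method is less sure.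

A: What does the saddle point look like as a whole?

B: At the saddle point the hydride lies nearer to carbon than to the metal but still bridges both, and the proton is on the move. The angle Ir7-H7-C6 measures 155° at the transition state, and the angle N5-H5-O1 is 165° in the transition state.

A: What about the carbonyl and the ring around the metal?

B: At the transition state O1-C6 comes to 1.33 Å; it is 1.23 Å before the step and 1.41 Å after the step. Ir7-N5 passes from 2.13 Å through 2.10 Å at the transition state to 1.98 Å. Ir7-N3 is 2.02 Å in the transition state, against 2.09 Å before the step and 1.97 Å after the step.

A: Now the energies, please.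

B: OrbMol v2 was fitted to ωB97M-V/def2-TZVPD; a small network taught at that level on similar steps corrected its electronic energies. Electronic energies include no zero-point energy, and a hydrogen moves in this step. The scale is gas-phase electronic energy, from the starting form. The step takes a climb of 29.3 kcal/mol to the saddle point. The barrier is counted from one conformer and arrangement of the partners, and a lower one may exist.

A: And the finish?

B: The step ends 15.3 kcal/mol above its start. The profile also holds 14.0 kcal/mol for the reverse step.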